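The reaction is drawn here for the methoxy member: `C1CC1[C:4]#[N+:8][O-:7].CO[C:5]#[CH:6]>>CO[c:5]1[c:4](C2CC2)[n:8][o:7][cH:6]1`. One partner, `[O-:7][N+:8]#[C:4]C1CC1`, has a cyclopropyl ring on C4, and C4 is triply bonded to N8, which bears O7. The other partner, `[CH:6]#[C:5]OC`, is a terminal alkyne with a methoxy group on C5 and a hydrogen on C6. The methoxymethyl member keeps the same cyclopropyl partner and uses `[CH:6]#[C:5]COC`, with its methoxymethyl group on C5. In both members C4-C5 and O7-C6 form, and a five-membered ring results, `CO[c:5]1[cH:6][o:7][n:8][c:4]1C1CC1` in one case and `COC[c:5]1[cH:6][o:7][n:8][c:4]1C1CC1` in the other. The varied group sits on C5, an atom that gains a bond. In the methoxy member an oxygen is bonded directly to C5; in the methoxymethyl member a methylene stands between that oxygen and C5.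

The forecaster reasoned that the methoxy group on C5 would polarise the triple bond and push electron density onto C6. It reasoned that this path would pair the nucleophilic O7 with a nucleophilic C6. The forecaster judged that combination to be mismatched. It expected charge to develop on the wrong carbon whichever new bond ran ahead. The methoxymethyl group should be insulated from the triple bond by its methylene. The forecaster thought that such a group would behave as an ordinary alkyl substituent and leave the alkyne essentially unpolarized. The forecaster concluded that the methoxymethyl member would have the lower barrier and put a figure on the gap.

What follows is electronic energy at ωB97M-V/def2-TZVP on geometries from B3LYP-D3(BJ)/def2-SVP in the gas phase, with each barrier counted from the separated molecules, wherever nothing else is named. The blind forecast that the methoxymethyl member would have the lower barrier holds: the barrier in electronic energy above the separated molecules at ωB97M-V/def2-TZVP//B3LYP-D3(BJ)/def2-SVP in the gas phase for the methoxy member, 15.0 kcal/mol, is higher than that for the methoxymethyl member, 13.7 kcal/mol. As for the size of the difference, the blind forecast of 3.0 kcal/mol for the gap by which the methoxymethyl member would lie below the other, both barriers taken in electronic energy above the separated molecules at ωB97M-V/def2-TZVP//B3LYP-D3(BJ)/def2-SVP in the gas phase, came out 1.7 kcal/mol too large, which counts as a hit. In the calculation, the barrier in electronic energy above the separated molecules at ωB97M-V/def2-TZVP//B3LYP-D3(BJ)/def2-SVP in the gas phase of the methoxy member lies 1.3 kcal/mol above that of the methoxymethyl member. For comparison, the barrier in electronic energy above the separated molecules at B3LYP-D3(BJ)/def2-SVP in the gas phase for the methoxymethyl member, 9.5 kcal/mol, is lower than that for the methoxy member, 10.8 kcal/mol.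

The two transition states can now be read bond by bond. In each, the reacting atoms form a ring of five atoms. Charges are IAO charges and bond orders are Wiberg bond orders in the IAO basis, at B3LYP-D3(BJ)/def2-SVP. The varied group stands on C5. The bond to ask about next is C4-C5. C4-C5 at the transition state of the methoxy member, 2.20 Å, is shorter than that bond at the transition state of the methoxymethyl member, 2.25 Å. The other new bond, O7-C6, closes on the terminal carbon C6. O7-C6 at the transition state of the methoxymethyl member, 2.30 Å, is shorter than that bond at the transition state of the methoxy member, 2.39 Å. C4-C5 and O7-C6 are about equally far along at the transition state of the methoxymethyl member, and the transition state is early in both members. At the end of the step, the reaction energy in electronic energy between the separate, relaxed molecules of the two sides at ωB97M-V/def2-TZVP//B3LYP-D3(BJ)/def2-SVP in the gas phase for the methoxymethyl member, -85.3 kcal/mol, is higher than that for the methoxy member, -87.6 kcal/mol.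

Charge on the reacting atoms remains to be read. At C5, which bears the varied group, the charge on C5 at the transition state of the methoxymethyl member, -0.09 e, is more negative than that at the transition state of the methoxy member, 0.11 e. The two members are about the same in the charge on C4 and the charge on O7, all at the transition state. On C6, the other alkyne carbon, the charge on C6 at the transition state of the methoxy member, -0.29 e, is more negative than that at the transition state of the methoxymethyl member, -0.18 e. Does the charge on C6 go along with the barrier in this pair?

In this pair the lower barrier in electronic energy above the separated molecules at ωB97M-V/def2-TZVP//B3LYP-D3(BJ)/def2-SVP in the gas phase goes with the less negative charge on C6 at the transition state.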